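Look first at what the forecaster had on its desk. It could see the structures, the bonds that change, the level and the medium, and it could see no number of the calculation. So put yourself in its seat and read the drawing.

The step as drawn runs `C[C:2]#[CH:9].C[C:6](=[O:7])[C:1](C)=[CH2:5]>>C[C:2]1=[CH:9][O:7][C:6]2(C)[CH2:5][C:1]12C`. Partner A is `[CH2:5]=[C:1](C)[C:6](C)=[O:7]`, which bears C1, C5, C6 and O7, and partner B is `[CH:9]#[C:2]C`, which bears C2 and C9.

What do you see? In partner A, C6 carries a methyl group and a double bond to O7, and it is joined to C1. C1 carries a methyl group and a double bond to the methylene end C5. In partner B, C2 carries a methyl group and a triple bond to C9, and C9 carries a hydrogen. Three bonds form: C6-C5, C1-C2 and O7-C9. The product holds a five-membered ring of C1, C2, C9, O7 and C6, and a three-membered ring of C1, C5 and C6. In the product, C1-C5 and C6-O7 are single bonds and C2-C9 is a double bond.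

What would the forecaster make of that? It reasoned that partner A would have to give up both its pi bonds while partner B would give up one. The forecaster judged this a very demanding arrangement. It thought nothing in the two partners would lower the barrier, and it expected a climb above that of a normal cycloaddition.

And the distances? The forecaster reasoned that C6 and C5 would start fairly close within partner A, so C6-C5 should be short at the transition state. The forecaster expected a longer distance for C1-C2 as the contact between the two molecules. It reasoned that the bonding changes would be extensive, and it concluded that the transition state would be late.

Now open the calculation. From here on, the level is ωB97M-V/def2-TZVP//B3LYP-D3(BJ)/def2-SVP in the gas phase and the energies are given in electronic energy, unless something else is named; a barrier is counted from the complex of the two partners.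

How high is the climb? The calculation gives a 56.9 kcal/mol barrier in electronic energy above the complex of the two partners at ωB97M-V/def2-TZVP//B3LYP-D3(BJ)/def2-SVP in the gas phase. The blind forecast of 42.0 kcal/mol for the barrier in electronic energy above the complex of the two partners at ωB97M-V/def2-TZVP//B3LYP-D3(BJ)/def2-SVP in the gas phase was 14.9 kcal/mol too low.

The step as a whole carries a -30.1 kcal/mol reaction energy in electronic energy between the minima at the two ends of the path at ωB97M-V/def2-TZVP//B3LYP-D3(BJ)/def2-SVP in the gas phase.

What about the frontier orbitals? Partner A brings the HOMO of partner A at -6.8 eV at B3LYP-D3(BJ)/def2-SVP and the LUMO of partner A at -1.5 eV at B3LYP-D3(BJ)/def2-SVP. Partner B brings the HOMO of partner B at -7.3 eV at B3LYP-D3(BJ)/def2-SVP and the LUMO of partner B at 1.3 eV at B3LYP-D3(BJ)/def2-SVP. Which pairing stands nearest in energy? The gap from the HOMO of partner B to the LUMO of partner A at B3LYP-D3(BJ)/def2-SVP, 5.8 eV, is smaller than the gap from the HOMO of partner A to the LUMO of partner B at B3LYP-D3(BJ)/def2-SVP, 8.1 eV.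

Now go to the geometry, and take the contact inside partner A. The optimised structure has a C6-C5 distance of 2.32 Å at the transition state. The forecast of 1.95 Å for C6-C5 was 0.37 Å too short. For scale, the path ends with a C6-C5 distance of 1.50 Å at the product end of the path.

Turn next to the carbon-carbon contact between the partners, where the saddle point shows a C1-C2 distance of 1.80 Å at the transition state. The forecast of 2.12 Å for C1-C2 was 0.32 Å too long. Here the path ends with a C1-C2 distance of 1.50 Å at the product end of the path.

The remaining contact joins oxygen to the terminal alkyne carbon. Its saddle-point value is an O7-C9 distance of 2.04 Å at the transition state, and the path ends with an O7-C9 distance of 1.37 Å at the product end of the path.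

Distances alone leave you with a question: how much bonding is there at the saddle point? The bond orders are of Wiberg's kind, in the IAO basis and the charges are IAO charges, at B3LYP-D3(BJ)/def2-SVP.

Start with the charges on the atoms at the open ends. The path opens with -0.25 e on C5 at the reactant end of the path and reaches -0.43 e on C5 at the transition state. For the terminal alkyne carbon the pair reads -0.24 e on C9 at the reactant end of the path and -0.11 e on C9 at the transition state. For the oxygen you have -0.41 e on O7 at the reactant end of the path and -0.35 e on O7 at the transition state.

Then the bonds themselves. The new contacts show a C6-C5 bond order of 0.19, a C1-C2 bond order of 0.59 and an O7-C9 bond order of 0.32. The multiple bonds of the partners carry a C1-C5 bond order of 1.32, a C2-C9 bond order of 2.24 and a C6-O7 bond order of 1.66.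

How far has each new bond come? C6-C5 has covered 18% of the way to its product bond order, and C1-C2 has covered 59% of the way to its product bond order. O7-C9 has covered 30% of the way to its product bond order.

What of the sequence? Along the path C6-C5 lags behind C1-C2, and along the path C1-C2 changes before O7-C9. The path has a single stage, with a synchronicity of 0.67 at the transition state.

On average the three forming bonds stand at 36% of their change in bond order at the transition state. The blind forecast that the transition state would be late does not hold: this is an early transition state.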